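`C[c:5]1[n:3][n:4][cH:2][n:1][n:6]1.CC(=O)N[CH:10]=[CH2:11]>>CC(=O)N[C@@H:10]1[C@:5]2(C)[N:3]=[N:4][C@@H:2]([N:1]=[N:6]2)[CH2:11]1`

`C[c:5]1[n:3][n:4][cH:2][n:1][n:6]1.C[CH:10]=[CH2:11]>>C[C@:5]12[N:3]=[N:4][C@H:2]([N:1]=[N:6]1)[CH2:11][C@@H:10]2C`

The pair shown is made of two reactions of a single class: each time, from left to right as drawn, a Diels-Alder reaction of an azine with an alkene or allene.

Same in both: the left-hand side has a six-membered ring of four nitrogens and two carbons, with a methyl group on C5 and a hydrogen on C2, plus an alkene whose double-bonded carbons are C10 and C11. The right-hand side of each is one bicyclic molecule with C5 and C2 as bridgeheads, linked by three two-atom bridges: N3-N4, N6-N1 and C10-C11. New on the right are two bonds, C5-C10 and C2-C11. The double bond between C10 and C11 is gone: C10-C11 drops to a single bond. In the ring, C5-N3, C5-N6, N1-C2 and N4-C2 drop to single bonds, and N3-N4 and N6-N1 rise to double bonds.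

The one changed group is on C10. The acetamido member has an acetamido group there, bonded through its nitrogen; the methyl member has a methyl group. On the left, that group sits on an alkene carbon. On the right, it sits on the same carbon, now a ring atom bonded to C5 and C11. So on both sides it is directly on an atom whose bonds change, and on the right it is next to C5. In the acetamido member, the carbonyl carbon and oxygen lie further off, one and two atoms beyond that nitrogen.

Only the level changes; the reaction energies stay electronic and in the gas phase; the four numbers rest on the structures optimised at B3LYP-D3(BJ)/def2-SVP; reaction energies are ranked with their signs, the more negative being the lower, and not ranked at 1.0 kcal/mol or less apart; for both members the reaction energy is taken between the separate, relaxed molecules of the two sides, right-hand side less left-hand side.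

Taken at B3LYP-D3(BJ)/def2-SVP, the reaction energy is -19.1 kcal/mol in the acetamido member's case and -22.6 kcal/mol in the methyl member's, so that the methyl member lies 3.5 kcal/mol lower.

The acetamido member's reaction energy at ωB97M-V/def2-TZVP amounts to -22.9 kcal/mol, the methyl member's to -25.9 kcal/mol; the methyl member's reaction energy is the lower of the two, by 3.0 kcal/mol.

The difference, the methyl member's reaction energy less the acetamido member's, is what a formal exchange would cost or give: the methyl member's reaction forwards together with the acetamido member's backwards.

From B3LYP-D3(BJ)/def2-SVP to ωB97M-V/def2-TZVP, -3.8 kcal/mol is the shift of the acetamido member's reaction energy and -3.3 kcal/mol that of the methyl member's: the difference goes from -3.5 kcal/mol to -3.0 kcal/mol, a change of 0.5 kcal/mol.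

Within the class (319 counted pairs from 277 reactions), a pair's difference changes by a median of 0.6 kcal/mol, against 3.7 kcal/mol for a reaction energy alone, both as sizes; in eight pairs out of ten the change is 1.2 kcal/mol or less; a lower member can be named at B3LYP-D3(BJ)/def2-SVP in 233 pairs: at ωB97M-V/def2-TZVP the same member is lower in 198, the other in 1, and the call is too close in 34; the pairs counted for the class include this pair.

If a pair is a new one of this class, the difference at ωB97M-V/def2-TZVP can be put equal to the one at B3LYP-D3(BJ)/def2-SVP, a rule that is off by 1.2 kcal/mol or less eight times out of ten; of the 233 ranked pairs the ranking survives in 198; one reaction energy alone shifts by 3.7 kcal/mol in the median, at least double the 0.6 kcal/mol of a difference; the counts compare one setting with the other and give no verdict on either level.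

This pair's own difference changes by 0.5 kcal/mol between the two settings, within the rule's 1.2 kcal/mol; and the methyl member keeps the lower reaction energy from B3LYP-D3(BJ)/def2-SVP to ωB97M-V/def2-TZVP.

How often such an estimate holds was counted on some computed cases of the class; for further cases it may hold less often.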